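`COC(OC)[C:6](=[CH2:8])[CH2:4][N+:1](C)(C)[O-:3]`

Two methyl groups and the oxygen O3 sit on the nitrogen N1 in the step `COC(OC)[C:6](=[CH2:8])[CH2:4][N+:1](C)(C)[O-:3]>>COC(OC)[C:6]([CH2:8][O:3][N:1](C)C)=[CH2:4]`, and a methylene carbon, C4, is the fourth group on that nitrogen. The step drawn here, read from left to right, is a [2,3]-Meisenheimer rearrangement of an allylic amine oxide.

The reactant, `[CH2:8]=[C:6]([CH2:4][N+:1](C)(C)[O-:3])C(OC)OC`, carries formal charges on two neighbouring atoms: plus on N1, minus on O3. C4 is bonded to C6, an alkene carbon with no hydrogen, and C6 is joined by its double bond to the terminal methylene carbon C8. The third substituent on C6 is a dimethoxymethyl group, one carbon bearing one hydrogen and two methoxy groups. This group stands directly beside the alkene, outside the labelled atoms, and its bonds are the same on both sides of the arrow. The two methyl groups on N1 also stay in place, and the nitrogen-oxygen bond is present in reactant and product alike.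

Read along the skeleton, the labelled atoms make an open chain of five: O3, N1, C4, C6, C8. Its two ends, O3 and C8, are unbonded in the reactant, and C8 bears two hydrogens and no heteroatom. The step joins these ends: C8-O3 forms, while C4-N1 breaks. In the same step C6-C4 rises to a double bond and C8-C6 drops to a single bond.

The product, `[CH2:4]=[C:6]([CH2:8][O:3][N:1](C)C)C(OC)OC`, is neutral at every atom, with no formal charge left on nitrogen or oxygen. New in it are the carbon-oxygen bond at C8, a nitrogen bearing three substituents, and C4 as the terminal methylene carbon of the alkene.

B3LYP-D3(BJ)/def2-SVP, gas phase, for energies, geometries and harmonic frequencies alike; in this class one molecule passes through the saddle point, and both barriers count from the reactant at its lowest located minimum. Zero-point energy is what a molecule's vibrations keep at absolute zero; a barrier takes in its change from starting point to saddle point. In electronic energy 12.4 kcal/mol, with zero-point energy 10.9 kcal/mol: this reaction's correction comes to -1.5 kcal/mol. Four in five of 33 counted reactions of the class show a correction from -1.7 kcal/mol to -0.9 kcal/mol, median -1.5 kcal/mol. What to try on a further reaction of the class: take off 1.5 kcal/mol, allow a margin of 0.6 kcal/mol; at least four cases in five stayed inside that. 12.4 kcal/mol less 1.5 kcal/mol leaves 10.9 kcal/mol; computed: 10.9 kcal/mol; the gap, 0.0 kcal/mol, lies inside the margin.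

How often such an estimate holds was counted on some computed cases of the class; for further cases it may hold less often.

On the same geometries the more reliable ωB97M-V/def2-TZVP gives this step an electronic barrier of 23.5 kcal/mol.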